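The question is how high the barrier of the step `C=C/[CH:4]=[C:9](c1cccnc1)\[CH:3]=[CH:6]/[CH3:5]>>C=C[CH2:4]/[C:9](c1cccnc1)=[CH:3]\[CH:6]=[CH2:5]` is, and what exactly that number counts.

In the reactant, C5 is a methyl carbon that carries H5 and sits on C6. C6 is double-bonded to C3, and C3 is joined to C9. C9 bears the pyridyl ring and is double-bonded to C4, and C4 carries the vinyl group. As drawn, from left to right, this step is a [1,5]-sigmatropic hydrogen shift. As drawn, the H5-C5 bond breaks and the H5-C4 bond forms. C5-C6 and C3-C9 each rise to a double bond, while C6-C3 and C9-C4 each drop to a single bond. In the product, C4 is a saturated carbon between the vinyl group and C9, and C5 is a terminal methylene.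

From these structures one would expect the step to cost energy. The forecaster pictured the reactant as one conjugated chain that takes in the vinyl group and the pyridyl ring. It reasoned that the saturated C4 of the product would cut this chain. The forecaster expected a further loss from trading an internal alkene for a terminal methylene. For the barrier, the forecaster reasoned that a hydrogen shift in an open chain would be intrinsically slow because the chain would have to fold into a ring around the stretched hydrogen. The pyridyl group on C9 was expected to do little for the saddle point. The cost of the reaction should then push the barrier up further.

The setting, unless another is named: electronic energy, ωB97M-V/def2-TZVP//B3LYP-D3(BJ)/def2-SVP, the gas phase, with a barrier measured from the reactant at its lowest located minimum. The calculation arrives at a 40.5 kcal/mol barrier at ωB97M-V/def2-TZVP//B3LYP-D3(BJ)/def2-SVP in the gas phase, in electronic energy, above the reactant at its lowest located minimum. The blind forecast of 37.0 kcal/mol for the barrier in electronic energy above the reactant at its lowest located minimum at ωB97M-V/def2-TZVP//B3LYP-D3(BJ)/def2-SVP in the gas phase proved 3.5 kcal/mol too low.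

The next matter is the starting point of the count. The path itself starts from a minimum of its own, and the calculation gives a 36.9 kcal/mol barrier at ωB97M-V/def2-TZVP//B3LYP-D3(BJ)/def2-SVP in the gas phase, in electronic energy, above the minimum at the reactant end of the path.

The level of theory is the second choice. Keeping the structures of the saddle point and of the minima on both sides as B3LYP-D3(BJ)/def2-SVP gave them, the barrier in electronic energy above the reactant at its lowest located minimum in the gas phase is 37.5 kcal/mol at B3LYP-D3(BJ)/def2-SVP, 38.9 kcal/mol at B3LYP-D3(BJ)/def2-TZVP, 36.5 kcal/mol at PBE0-D3(BJ)/def2-TZVP, 40.1 kcal/mol at ωB97X-D/6-311+G(d,p) and 40.5 kcal/mol at ωB97M-V/def2-TZVP. Set against B3LYP-D3(BJ)/def2-SVP, B3LYP-D3(BJ)/def2-TZVP//B3LYP-D3(BJ)/def2-SVP raises the barrier, counted from the reactant at its lowest located minimum, by 1.4 kcal/mol; both barriers are in electronic energy in the gas phase. In the same way, set against B3LYP-D3(BJ)/def2-SVP, ωB97X-D/6-311+G(d,p)//B3LYP-D3(BJ)/def2-SVP raises the barrier, counted from the reactant at its lowest located minimum, by 2.6 kcal/mol; both barriers are in electronic energy in the gas phase.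

Continuum solvent comes last. At B3LYP-D3(BJ)/def2-SVP, in electronic energy, a conductor-like polarizable continuum model of acetonitrile in place of the gas phase moves the barrier, counted from the reactant at its lowest located minimum, by 0.3 kcal/mol: the two values count as about the same. Likewise, at B3LYP-D3(BJ)/def2-SVP, in electronic energy, the SMD (solvation model based on density) continuum model of acetonitrile in place of the gas phase moves the barrier, counted from the reactant at its lowest located minimum, by 0.3 kcal/mol: the two values count as about the same. At B3LYP-D3(BJ)/def2-SVP, in electronic energy, a conductor-like polarizable continuum model of toluene in place of the gas phase moves the barrier, counted from the reactant at its lowest located minimum, by 0.2 kcal/mol: the two values count as about the same. Likewise, at B3LYP-D3(BJ)/def2-SVP, in electronic energy, the SMD (solvation model based on density) continuum model of toluene in place of the gas phase moves the barrier, counted from the reactant at its lowest located minimum, by 0.2 kcal/mol: the two values count as about the same.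

What remains is where the step leads. The step costs a 3.9 kcal/mol reaction energy at ωB97M-V/def2-TZVP//B3LYP-D3(BJ)/def2-SVP in the gas phase, in electronic energy, between the reactant and the product, each at its lowest located minimum. The blind forecast of 9.0 kcal/mol for the reaction energy in electronic energy between the reactant and the product, each at its lowest located minimum at ωB97M-V/def2-TZVP//B3LYP-D3(BJ)/def2-SVP in the gas phase proved 5.1 kcal/mol too high. The path shows a 1.9 kcal/mol reaction energy at ωB97M-V/def2-TZVP//B3LYP-D3(BJ)/def2-SVP in the gas phase, in electronic energy, between the minima at the two ends of the path. The calculation also reports a 3.3 kcal/mol reaction energy at B3LYP-D3(BJ)/def2-SVP in the gas phase, in electronic energy, between the minima at the two ends of the path.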